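`Cc1cccc([C:5]#[N+:6][S-:7])c1.CC(=O)[C:2]#[CH:9]`

The bonds to be made are C5-C9 and S7-C2, and their labels belong to this drawing: `Cc1cccc([C:5]#[N+:6][S-:7])c1.CC(=O)[C:2]#[CH:9]>>CC(=O)[c:2]1[s:7][n:6][c:5](-c2cccc(C)c2)[cH:9]1`. Nothing here is drawn as breaking outright, but take that on trust from nobody; check it atom by atom.

Begin on the left. C5 carries the aryl ring with its methyl group and is triple-bonded to N6, which bears the formal positive charge. S7 is bonded to N6 and bears the formal negative charge. In the other molecule C2 and C9 are joined by a triple bond; C2 carries the acetyl group and C9 carries the hydrogen.

Now the right side, where the drawn molecule has a five-membered ring. Walk round it: C2 is bonded to S7, S7 to N6, N6 to C5, C5 to C9, and C9 back to C2. The acetyl group stays on C2 and the aryl ring stays on C5, so the sulfur ends up next to the carbon bearing the acetyl group. C5-N6 and C9-C2, each drawn triple on the left, stand as ring bonds on the right.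

The step drawn here, read from left to right, is a 1,3-dipolar cycloaddition of a nitrile sulfide to an alkyne.

The drawing shows two ends and leaves the path between them open. Any number needs its terms stated. What follows is electronic energy at B3LYP-D3(BJ)/def2-SVP in the gas phase wherever nothing else is named, with each barrier counted from the complex of the two partners. Bond orders are Wiberg bond orders in the IAO basis.

How many ångström lie between C5 and C9, and between S7 and C2, near the start of the stretch in which the bonds change? 3% into the stretch of the path in which the bonds change, the electronic energy at B3LYP-D3(BJ)/def2-SVP in the gas phase stands at 10.4 kcal/mol above the complex of the two partners; C5-C9 is 2.53 Å long (bond order 0.08), S7-C2 is 3.01 Å long (0.06).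

Where on the path does the transition state lie? The transition state comes at 21% of the stretch of the path in which the bonds change.

How much of their change in bond order have the two forming bonds made at that saddle point? The two forming bonds have made 18% of their change in bond order at the transition state, on average: by that measure (under 40% early, over 60% late) it is early; where it lies on the way, in per cent of the stretch, is another measure.

And how high does the transition state stand? The calculation gives a 13.3 kcal/mol barrier in electronic energy above the complex of the two partners at B3LYP-D3(BJ)/def2-SVP in the gas phase. Beside it stands a 15.7 kcal/mol barrier in electronic energy above the complex of the two partners at ωB97M-V/def2-TZVP//B3LYP-D3(BJ)/def2-SVP in the gas phase.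

A sceptic also asks whether an intermediate hides on the way between the two ends of the drawing. The path runs in one stage.

What do S7-C2 and C5-C9 measure at a point well beyond the transition state? 74% into the stretch of the path in which the bonds change, the electronic energy at B3LYP-D3(BJ)/def2-SVP in the gas phase stands at 31.9 kcal/mol below the complex of the two partners; C5-C9 is 1.51 Å long (bond order 1.07), S7-C2 is 2.25 Å long (0.82). At 74% of that stretch the path is not yet at its end: the energy there lies 41.9 kcal/mol above the minimum at the product end of the path. The step as drawn has a -73.8 kcal/mol reaction energy in electronic energy between the minima at the two ends of the path at B3LYP-D3(BJ)/def2-SVP in the gas phase.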